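`CC[C:3]#[N+:9][O-:2].CCC[C:8]#[N:5]`

Let us put one position on the board, the group on C8, and try four groups there: propyl, trifluoromethyl, methoxymethyl and 3,5-difluorophenyl. Everything else stays fixed. We draw the reaction once, with the propyl group in place: `CC[C:3]#[N+:9][O-:2].CCC[C:8]#[N:5]>>CCC[c:8]1[o:2][n:9][c:3](CC)[n:5]1`.

The partner on the left stays the same throughout. It is `CC[C:3]#[N+:9][O-:2]`, with an ethyl group on C3, the formal positive charge on N9 and the formal negative charge on O2. The partner on the right holds a cyano group, C8 triple-bonded to N5, and C8 carries whichever group we are trying.

Now let us read the drawing. Two bonds form, C3-N5 and O2-C8, and every atom of both partners ends up in one product. At the transition state the reacting atoms form a ring of five atoms. Going round it, we meet C3, N9, O2, C8 and N5, and the product keeps that ring: `CCC[c:8]1[n:5][c:3](CC)[n:9][o:2]1`, with the ethyl group on C3 and the propyl group on C8. All four members make this same ring, with the same labels on the reacting atoms.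

What differs is bonded directly to C8, a reacting atom. How do the four groups sort, as drawn? The propyl and methoxymethyl groups both reach C8 through a methylene carbon. Beyond that carbon the propyl group continues as a plain carbon chain, while the methoxymethyl group continues into an oxygen and then a methyl group. The trifluoromethyl group reaches C8 through a carbon bearing three fluorines. The 3,5-difluorophenyl group reaches C8 through a carbon of a six-membered ring, with a fluorine on each of two ring positions. Fluorine appears in two of the groups, oxygen in one, and the propyl group has neither.

That leaves three questions for the board. How high is the barrier for each group? What does the reaction energy do across the four? And what do the reacting atoms look like at the transition state, in distance, in bond progress and in charge?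

We begin with the climb. We need one agreement on what we write: what follows is electronic energy at ωB97M-V/def2-TZVP on geometries from B3LYP-D3(BJ)/def2-SVP in the gas phase, with each barrier counted from the separated molecules, wherever nothing else is named. With that agreed, the calculation lays out the four, in rising order of the barrier in electronic energy above the separated molecules at ωB97M-V/def2-TZVP//B3LYP-D3(BJ)/def2-SVP in the gas phase: the trifluoromethyl member, 8.5 kcal/mol; the methoxymethyl member, 11.0 kcal/mol, and the 3,5-difluorophenyl member, 11.5 kcal/mol, about the same; the propyl member, 13.1 kcal/mol. Across the series the calculation spans a range of 4.6 kcal/mol between the lowest and the highest value of the barrier in electronic energy above the separated molecules at ωB97M-V/def2-TZVP//B3LYP-D3(BJ)/def2-SVP in the gas phase in the series. Beside it we put a range of 4.0 kcal/mol between the lowest and the highest value of the barrier in electronic energy above the separated molecules at B3LYP-D3(BJ)/def2-SVP in the gas phase in the series.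

Next we write the reaction energies next to those barriers. The calculation has them, in rising order of the reaction energy in electronic energy between the separate, relaxed molecules of the two sides at ωB97M-V/def2-TZVP//B3LYP-D3(BJ)/def2-SVP in the gas phase: the trifluoromethyl member, -64.3 kcal/mol; the 3,5-difluorophenyl member, -62.5 kcal/mol; the methoxymethyl member, -59.6 kcal/mol, and the propyl member, -59.0 kcal/mol, about the same. Does the reaction energy go along with the barrier here? Among the four members, in every pair that differs in both, the lower barrier in electronic energy above the separated molecules at ωB97M-V/def2-TZVP//B3LYP-D3(BJ)/def2-SVP in the gas phase goes with the lower reaction energy between the separate, relaxed molecules of the two sides; in one further pair the barrier differs though the reaction energy does not.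

Now we look at the transition states themselves. For that we need one more agreement: the bond orders are of Wiberg's kind, in the IAO basis and the charges are IAO charges, at B3LYP-D3(BJ)/def2-SVP. How far along the path do these saddle points lie? The transition state is early in all four members.

Which distance do we measure? We take C3-N5, the new bond between the carbon bearing the ethyl group and the cyano nitrogen, and the optimised structures have, in rising order of the length of C3-N5 at the transition state: the propyl member, 2.03 Å, and the methoxymethyl member, 2.04 Å, and the 3,5-difluorophenyl member, 2.05 Å, about the same; the trifluoromethyl member, 2.12 Å.

A distance is one measure. The share of the way to the product bond order is another, and we have two new bonds to ask it of. Starting with the propyl member, C3-N5 has covered 26% of the way to its product bond order at the transition state of the propyl member, and O2-C8 has covered 19% of the way to its product bond order. Moving to the methoxymethyl member, C3-N5 has covered 26% of the way to its product bond order at the transition state of the methoxymethyl member, and O2-C8 has covered 20% of the way to its product bond order. For the 3,5-difluorophenyl member, C3-N5 has covered 25% of the way to its product bond order at the transition state of the 3,5-difluorophenyl member, and O2-C8 has covered 20% of the way to its product bond order.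

Are the two new bonds level in the trifluoromethyl member? At the transition state of the trifluoromethyl member, O2-C8 and C3-N5 are about equally far along. In figures, C3-N5 has covered 22% of the way to its product bond order at the transition state of the trifluoromethyl member, and O2-C8 has covered 22% of the way to its product bond order.

Charge is the remaining item on the board. We start at O2, the atom with the formal negative charge in the drawing, and the calculation has, in rising order of the charge on O2 at the transition state: the 3,5-difluorophenyl member, -0.38 e, and the methoxymethyl member, -0.38 e, and the propyl member, -0.38 e, about the same; the trifluoromethyl member, -0.33 e.

Then we move to C8, the carbon that holds the varied group and receives O2. Here the calculation places 0.17 e on C8 at the transition state of the propyl member and 0.10 e on C8 at the transition state of the trifluoromethyl member. Beside these we write 0.14 e on C8 at the transition state of the methoxymethyl member and 0.16 e on C8 at the transition state of the 3,5-difluorophenyl member.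

Does the charge on C8 at the transition state go along with the barrier here? Among the four members, in every pair that differs in both, the lower barrier in electronic energy above the separated molecules at ωB97M-V/def2-TZVP//B3LYP-D3(BJ)/def2-SVP in the gas phase goes with the less positive charge on C8 at the transition state; in one further pair the barrier differs though that charge does not.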